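`CC(C)/[N:3]=[CH:7]/[O:4][C:1](C)=O>>CC(C)[N:3]([C:1](C)=O)[CH:7]=[O:4]`

`C[C:1](=O)[O:4]/[CH:7]=[N:3]/c1ccc(F)cc1>>C[C:1](=O)[N:3](c1ccc(F)cc1)[CH:7]=[O:4]`

The pair shown is made of two reactions of a single class: from left to right as drawn, a Mumm rearrangement each time.

The single change between the two structures is the group on N3: isopropyl in the isopropyl member, 4-fluorophenyl in the 4-fluorophenyl member. Each reaction has one molecule on its left-hand side and one on its right-hand side, and the two are isomers. The left-hand molecule is an open chain in which N3 is double-bonded to C7, C7 carries a hydrogen and is joined to O4, and O4 carries the acetyl group through its carbonyl carbon C1. The right-hand molecule has N3 bonded to three groups: the varied group, the acetyl group through C1, and a formyl group made up of C7 and O4. The bond N3-C1 is new on the right-hand side, and the bond O4-C1 is gone. C7-N3 drops to a single bond and C7-O4 rises to a double bond. The varied group stands on N3 on both sides, directly on an atom whose bonds change: one end of the new bond N3-C1 and of C7-N3. In the 4-fluorophenyl member the ring is bonded to N3 through one carbon, and the fluorine stands on the ring carbon para to it, away from the atoms whose bonds change.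

Right-hand side less left-hand side, taken between the reactant and the product, each at its lowest located minimum: that is either member's reaction energy; which member has the lower, that is the more negative, reaction energy is said only for differences above 1.0 kcal/mol; the same structures, those optimised at B3LYP-D3(BJ)/def2-SVP, are used at both levels; only the level changes; the reaction energies stay electronic and in the gas phase. For the reaction energy at B3LYP/def2-SVP the calculation returns -13.3 kcal/mol for the isopropyl member and -10.2 kcal/mol for the 4-fluorophenyl member: a difference of 3.1 kcal/mol, and the isopropyl member lies lower. The reaction energies at B3LYP-D3(BJ)/def2-SVP are -16.6 kcal/mol (the isopropyl member) and -13.7 kcal/mol (the 4-fluorophenyl member); the isopropyl member's reaction energy is the lower of the two, by 2.9 kcal/mol. The 4-fluorophenyl member's reaction energy less the isopropyl member's equals the energy of an exchange on paper, in which the 4-fluorophenyl member's reaction runs forwards and the isopropyl member's backwards. From B3LYP/def2-SVP to B3LYP-D3(BJ)/def2-SVP, -3.3 kcal/mol is the shift of the isopropyl member's reaction energy and -3.5 kcal/mol that of the 4-fluorophenyl member's; with its sign, the difference is +3.1 kcal/mol before and +2.9 kcal/mol after the change, 0.2 kcal/mol apart. From 109 reactions of this class 136 pairs were formed and counted: signs aside, the median is 2.5 kcal/mol for a reaction energy's shift and 0.8 kcal/mol for a difference's change, and 1.3 kcal/mol bounds the change in eight pairs out of ten; a lower member is named at B3LYP/def2-SVP in 104 pairs; at B3LYP-D3(BJ)/def2-SVP that member stays lower in 93, gives way in none, and the call is too close in 11; that count includes this pair. If the pair is a new one of this class, take the difference as it stands at B3LYP/def2-SVP and use that value at B3LYP-D3(BJ)/def2-SVP: eight pairs out of ten stay within 1.3 kcal/mol; the ranking is kept in 93 of 104 ranked pairs; the 0.8 kcal/mol of a difference compares with 2.5 kcal/mol for a reaction energy on its own: at least double; whether either level is right in itself, these counts do not say. Carried over unchanged, this pair's difference would be off by 0.2 kcal/mol, within the 1.3 kcal/mol allowed; at B3LYP/def2-SVP as at B3LYP-D3(BJ)/def2-SVP, the lower reaction energy belongs to the isopropyl member.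

How often such an estimate holds was counted on some computed cases of the class; for further cases it may hold less often.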